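Look at the two molecules as drawn, and at what sits on the reacting atoms. In `O=[C:3]=[CH:1]Cl`, C1 carries a chlorine and a hydrogen, and it is double-bonded to C3, which also carries the terminal oxygen. In the aldehyde `[O:2]=[CH:8]C1CCC1`, C8 bears the cyclobutane ring, a hydrogen and the double bond to O2. What has to change? C1-C8 forms and C3-O2 forms, while C1-C3 drops to a single bond and C8-O2 drops to a single bond. The product `O=C1O[C@H](C2CCC2)[C@H]1Cl` holds a new four-membered ring in addition to the cyclobutane ring.

What would you expect from these structures? The forecaster reasoned that C3 should be strongly electrophilic, and that the chlorine on C1 should make it more so. The forecaster argued that charge separation along the path would find no Lewis acid or solvent to stabilise it. The chlorine was thought to trim the barrier somewhat against an unsubstituted pair. For the reaction energy, the forecaster reasoned that exchanging two pi bonds for two sigma bonds should be strongly favourable, and that the four-membered ring should eat into that gain.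

So how high is the barrier? For what follows, unless something else is named, an energy here is an electronic energy at ωB97M-V/def2-TZVP on geometries from B3LYP-D3(BJ)/def2-SVP in the gas phase, and a barrier is counted from the separated molecules. The calculation finds a 15.6 kcal/mol barrier in electronic energy above the separated molecules at ωB97M-V/def2-TZVP//B3LYP-D3(BJ)/def2-SVP in the gas phase. As for this climb, the blind forecast of 32.0 kcal/mol for the barrier in electronic energy above the separated molecules at ωB97M-V/def2-TZVP//B3LYP-D3(BJ)/def2-SVP in the gas phase came out 16.4 kcal/mol too high.

Is that the only way to quote it? Take the other starting point, and the same saddle point comes out as a 21.3 kcal/mol barrier in electronic energy above the complex of the two partners at ωB97M-V/def2-TZVP//B3LYP-D3(BJ)/def2-SVP in the gas phase. And at the level of the geometries, how far apart do the two zeros lie? Counted from the complex of the two partners the barrier in electronic energy at B3LYP-D3(BJ)/def2-SVP in the gas phase is 7.8 kcal/mol higher than counted from the separated molecules. Keep basis-set superposition in mind: with a double-zeta basis, partners that sit close use each other's basis functions, so the complex and the saddle point both come out a few kcal/mol too low relative to the separated molecules.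

Now keep the structures and change the method. What happens to the barrier? Keeping the structures of the saddle point and of the minima on both sides as B3LYP-D3(BJ)/def2-SVP gave them, the barrier in electronic energy above the separated molecules in the gas phase is 10.9 kcal/mol at B3LYP-D3(BJ)/def2-SVP, 13.3 kcal/mol at B3LYP-D3(BJ)/def2-TZVP, 16.0 kcal/mol at M06-2X/6-311+G(d,p), 13.7 kcal/mol at M06-2X/6-31G(d) and 15.6 kcal/mol at ωB97M-V/def2-TZVP. Set each one against the starting method. In electronic energy in the gas phase, the change from B3LYP-D3(BJ)/def2-SVP to B3LYP-D3(BJ)/def2-TZVP//B3LYP-D3(BJ)/def2-SVP raises the barrier, counted from the separated molecules, by 2.4 kcal/mol. Turning to the other functional, in electronic energy in the gas phase, the change from B3LYP-D3(BJ)/def2-SVP to M06-2X/6-31G(d)//B3LYP-D3(BJ)/def2-SVP raises the barrier, counted from the separated molecules, by 2.8 kcal/mol. With its larger basis set named in full, in electronic energy in the gas phase, the change from B3LYP-D3(BJ)/def2-SVP to M06-2X/6-311+G(d,p)//B3LYP-D3(BJ)/def2-SVP raises the barrier, counted from the separated molecules, by 5.1 kcal/mol.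

Last comes the balance of the whole step, where the calculation arrives at a -39.5 kcal/mol reaction energy in electronic energy between the separate, relaxed molecules of the two sides at ωB97M-V/def2-TZVP//B3LYP-D3(BJ)/def2-SVP in the gas phase. The blind forecast of -27.0 kcal/mol for the reaction energy in electronic energy between the separate, relaxed molecules of the two sides at ωB97M-V/def2-TZVP//B3LYP-D3(BJ)/def2-SVP in the gas phase came out 12.5 kcal/mol too high.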